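How do I read this step from its drawing, atom by atom?

Begin with the groups at the reacting atoms. The left side holds `C[C:8]#[N+:7][S-:2]`, with a methyl group on C8, and `C[N:5]=[CH2:1]`, with a methyl group on N5 and a methylene end at C1. The right side holds `C[C:8]1=[N:7][S:2][CH2:1][N:5]1C`.

As drawn, from left to right, this step is a 1,3-dipolar cycloaddition of a nitrile sulfide to an imine.

In the nitrile sulfide, C8 is triply bonded to N7, N7 bears a formal positive charge and S2 bears a formal negative charge. In the imine, N5 and C1 share a double bond, and neither atom carries a formal charge. Two bonds form: C8-N5 joins the imine nitrogen to the nitrile carbon, and S2-C1 joins the sulfur to the methylene carbon. N5-C1 drops to a single bond. C8-N7, drawn triple on the left, is drawn double on the right. None of the bonds drawn on the left is gone altogether. The right side has one uncharged molecule with a five-membered ring.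

A single level serves throughout, B3LYP-D3(BJ)/def2-SVP in the gas phase, for geometries and harmonic frequencies too; a reaction energy here is the product side's energy less the reactant side's, taken between the separate, relaxed molecules of the two sides; throughout this class two molecules become one. For this step the calculation gives a reaction energy of -42.8 kcal/mol in electronic energy and of -38.5 kcal/mol with zero-point energy: its correction is +4.3 kcal/mol. Every vibration keeps some energy even at absolute zero, its zero-point energy; one molecule made from two has more vibrations than the two had together. Over 22,029 computed steps of every class in which two molecules become one (up to 28 non-hydrogen atoms), the corrections centre on a median of +4.5 kcal/mol, with four in five between +3.4 kcal/mol and +5.6 kcal/mol; a step of an unknown class can go by this: add 4.5 kcal/mol to its electronic reaction energy, give or take 1.1 kcal/mol. That margin comes from the classes counted, most of them cycloadditions, and holds less often outside them. Among 69 counted steps of this class the median correction is +3.9 kcal/mol; +3.4 kcal/mol to +4.7 kcal/mol holds four in five; this step's own correction lies inside that range. The class's rule gives a further step's reaction energy with zero-point energy as its electronic reaction energy plus 3.9 kcal/mol, give or take 0.8 kcal/mol (how far that range reaches from its median); a margin here is on the correction alone, not on the reaction energy's own accuracy. For this step the coarser estimate is -38.3 kcal/mol, the computed value -38.5 kcal/mol: 0.2 kcal/mol away, inside the coarser rule's margin of 1.1 kcal/mol. With the class's median instead, -42.8 kcal/mol plus 3.9 kcal/mol makes -38.9 kcal/mol, 0.4 kcal/mol away from the computed -38.5 kcal/mol, inside the class's margin of 0.8 kcal/mol; the nearer estimate is the coarser one.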